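Start with me at the reactant end of the path, before any bond has started to change. The whole step, as drawn, is `O=[N+]([O-])c1cccc([C@H:1]2[CH:9]=[CH:6][CH2:5][N:4]=[N:8]2)c1>>O=[N+]([O-])c1cccc(/[CH:1]=[CH:9]\[CH:6]=[CH2:5])c1.[N:4]#[N:8]`. As drawn, from left to right, this step is a retro-Diels-Alder loss of dinitrogen from a 3,6-dihydropyridazine to a diene.

What do you have in front of you on the left? One molecule, `O=[N+]([O-])c1cccc([C@H:1]2[CH:9]=[CH:6][CH2:5][N:4]=[N:8]2)c1`. Walk round its ring and name the atoms: C1, C9, C6, C5, N4, N8, and back to C1. That makes six ring atoms, four carbons and two nitrogens. Two of the ring bonds are double as drawn: C9-C6 between two carbons and N4-N8 between the nitrogens. Every other ring bond is single.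

And on the right? Two molecules: the open-chain diene `O=[N+]([O-])c1cccc(/[CH:1]=[CH:9]\[CH:6]=[CH2:5])c1` and dinitrogen, `[N:4]#[N:8]`. Which bonds must go? Follow the nitrogens. Both of them end up in the small molecule, so each has to give up its tie to carbon: C1-N8 breaks and C5-N4 breaks. Those are the two bonds that break, and the ring opens with them. No bond forms between atoms that were unconnected: every other change is a change of order between atoms already joined. N4-N8 rises to a triple bond. C1-C9 rises to a double bond, C6-C5 rises to a double bond, and C9-C6 drops to a single bond. The four carbons stay in one chain, C1, C9, C6, C5, with a double bond at each of its ends.

What sits on these atoms? C1 carries one hydrogen and a benzene ring, and that benzene ring carries a nitro group meta to C1. C1 is also the one stereocentre of the reactant; in the diene it is a carbon of a double bond. C5, the other carbon that parts from a nitrogen, carries two hydrogens and no other group: a methylene in the ring, a methylene end in the diene. C9 and C6, next to them, carry one hydrogen each. N4 and N8 carry nothing beyond their ring bonds. The two bonds that break are thus unlike as drawn: one runs from nitrogen to the carbon with the aryl group, the other from nitrogen to a methylene carbon. As drawn, no bond of the nitro group or of the benzene ring changes.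

Counted from the minimum at the reactant end of the path, the energies are electronic, at B3LYP-D3(BJ)/def2-SVP in the gas phase; how far a bond has come is measured by the share made of its change in Wiberg bond order from end to end of the path. 8.7 kcal/mol is the barrier, -33.2 kcal/mol the reaction energy. The saddle point in numbers: C1-N8 1.98 Å (bond order 0.49) and C5-N4 1.70 Å (bond order 0.68).

38%: so far, on the mean, the two breaking bonds have come at the saddle point; over 274 steps of the class, computed alike, the median is 38%, and the middle eight tenths run from 35% to 41%: this step lies inside that span. Halved at the median of their reaction energies, -31.5 kcal/mol, these steps show a median of 38% at the saddle points of the more downhill half and of 39% in the other half: within a point of each other: in this class the two halves do not part; this step is of the more downhill half. Three classes, computed alike and ordered by their median reaction energies, each with that median and, behind it, the median of how far the bonds have come at its saddle points: this step's class, 274 steps: -31.5 kcal/mol, 38%; a Wolff rearrangement, 90 steps: -23.2 kcal/mol, 40%; an ester pyrolysis (syn elimination of an acid from a carboxylic or carbonic ester), 54 steps: +9.6 kcal/mol, 53%. A next step of this step's class has 3 points to allow for around the class's median: eight of ten or more of its steps keep within that. At the more reliable ωB97M-V/def2-TZVP the median reaction energy for the Wolff rearrangement would be about -33 kcal/mol in place of -23.2 kcal/mol.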